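`C[C:2]#[CH:5].CC(C)[S:9][OH:1]>>CC(C)[S@:9](/[CH:5]=[CH:2]/C)=[O:1]`

`C[C:2]#[CH:5].C1CC1[S:9][OH:1]>>C/[CH:2]=[CH:5]/[S@:9](C1CC1)=[O:1]`

The two reactions drawn here belong to one class: read from left to right, each is a syn addition of a sulfenic acid to an alkyne over five centres, giving the vinyl sulfoxide.

The one change from the isopropyl member to the cyclopropyl member is the group on S9: an open isopropyl group in the isopropyl member, a three-membered carbon ring in the cyclopropyl member. The alkyne is propyne in both: C2 carries the methyl group, and C5 is the terminal carbon with its own hydrogen. The other molecule is a sulfenic acid, in which S9 is bonded to the varied group and to O1, and O1 carries H1. In both reactions, two bonds form and one breaks: C2-H1 forms, C5-S9 forms and O1-H1 breaks. C2-C5 goes from a triple bond to a double bond, and O1-S9 from a single bond to a double bond. The varied group therefore sits directly on S9, an atom that gains a bond. Each product is a vinyl sulfoxide, with O1, the varied group and the propenyl chain, attached through C5, all on S9.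

The two barriers have the same kind of zero: the separated molecules; the kind of energy and the medium stay the same throughout: electronic energy, in the gas phase; each structure is the one optimised at B3LYP-D3(BJ)/def2-SVP, whatever the level of its energy; two barriers that lie 1.0 kcal/mol or less apart count as too close to call.

At B3LYP/def2-SVP, the isopropyl member has a barrier of 16.4 kcal/mol and the cyclopropyl member one of 17.6 kcal/mol; the gap is 1.2 kcal/mol, and the lower barrier is the isopropyl member's.

At B3LYP-D3(BJ)/def2-SVP the barrier is 11.3 kcal/mol for the isopropyl member and 11.8 kcal/mol for the cyclopropyl member; the gap, 0.5 kcal/mol, is too close to call.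

The barriers move by -5.1 kcal/mol for the isopropyl member and by -5.8 kcal/mol for the cyclopropyl member between B3LYP/def2-SVP and B3LYP-D3(BJ)/def2-SVP; the gap, the cyclopropyl member's barrier less the isopropyl member's, goes from +1.2 kcal/mol to +0.5 kcal/mol: a move of 0.7 kcal/mol.

Across 274 counted pairs of 197 reactions in this class, a gap moves by 0.5 kcal/mol in the median where a barrier moves by 6.4 kcal/mol (sizes alone), and by 1.0 kcal/mol or less in eight pairs of ten; 125 of the pairs have a gap that is called at B3LYP/def2-SVP: at B3LYP-D3(BJ)/def2-SVP the order is kept in 93 of these, turned round in 1 and too close to call in 31; the count takes in this pair too.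

For a further pair of this class, the gap at B3LYP-D3(BJ)/def2-SVP is usually found within 1.0 kcal/mol of the gap at B3LYP/def2-SVP; a single barrier is another matter: its median move, 6.4 kcal/mol, is at least twice the gap's, 0.5 kcal/mol; what is counted is what the change of level does to a pair's gap, not the error of either level.

Here the gap moves by 0.7 kcal/mol, which is within the allowance of 1.0 kcal/mol; the pair's order, called at B3LYP/def2-SVP, comes too close to call at B3LYP-D3(BJ)/def2-SVP.

How often such an estimate holds was counted on some computed cases of the class; for further cases it may hold less often.

B3LYP-D3(BJ)/def2-SVP puts the barriers too low: on the same geometries ωB97M-V/def2-TZVP gives 16.8 kcal/mol for the isopropyl member and 19.0 kcal/mol for the cyclopropyl member. By those values the isopropyl member has the lower barrier.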